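Study note, groups at the reacting atoms first, as drawn: `O=c1o[cH:9][cH:4][cH:6][cH:3]1.C/[CH:7]=[CH:1]/[N+](=O)[O-]>>C[C@H:7]1[C@H:9]2OC(=O)[C@H:3]([CH:6]=[CH:4]2)[C@@H:1]1[N+](=O)[O-]`. As drawn, from left to right, this step is a Diels-Alder reaction of a 2-pyrone with an alkene. The left partner, `O=c1[cH:3][cH:6][cH:4][cH:9]o1`, is a six-membered ring of five carbons and one oxygen, and the carbonyl carbon sits between that oxygen and C3. C9 is bonded to the ring oxygen, C3 to the carbonyl carbon, and C4 and C6 link these two ends, each with one hydrogen. Written with localised bonds, the ring has C3-C6 and C4-C9 as double bonds and C6-C4 as a single bond. The right partner, `C/[CH:7]=[CH:1]/[N+](=O)[O-]`, is an alkene with C1-C7 as its double bond: C7 carries a methyl group and one hydrogen, C1 a nitro group and one hydrogen. The product side is one molecule, `C[C@@H:7]1[C@@H:1]([N+](=O)[O-])[C@H:3]2[CH:6]=[CH:4][C@@H:9]1OC2=O`, a bridged bicyclic lactone. C3-C1 forms between the carbon next to the carbonyl and the nitro carbon. C9-C7 forms between the carbon on the ring oxygen and the methyl carbon. Nothing breaks as drawn. C3-C6 drops to a single bond. C4-C9 drops to a single bond. C1-C7 drops to a single bond. C6-C4 rises to a double bond. C3, C6, C4, C9, C7 and C1 make up a new six-membered carbon ring, bridged between C9 and C3 by the ring oxygen and the carbonyl carbon. Each reaction energy is taken between the separate, relaxed molecules of the two sides; the energies are electronic, in the gas phase; both levels are run on one set of geometries, from B3LYP-D3(BJ)/def2-SVP. At B3LYP-D3(BJ)/def2-SVP this step's reaction energy is -24.5 kcal/mol; at ωB97M-V/def2-TZVP it is -29.3 kcal/mol; the shift is -4.8 kcal/mol. Over 317 counted steps of this class, the shift has a median of -5.2 kcal/mol, eight of ten from -6.4 kcal/mol to -4.2 kcal/mol; this step, one of those counted, lies inside that span. With a further step of this class in hand, the class's rule gives its reaction energy at ωB97M-V/def2-TZVP as the one at B3LYP-D3(BJ)/def2-SVP less 5.2 kcal/mol, allowing 1.2 kcal/mol, as far as that span reaches from the median; the margin tells how well the one level can stand in for the other in this class, not how accurate either is. Worked on this step, -24.5 kcal/mol less 5.2 kcal/mol makes -29.7 kcal/mol; at ωB97M-V/def2-TZVP the calculation gives -29.3 kcal/mol, 0.4 kcal/mol away, inside the margin.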